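Let us begin at the reactant end of the path, where every bond in both partners still stands as drawn. Here is the step you are going to follow with me: `c1csc([C:4]#[N+:5][O-:9])c1.O=C1CC[CH:2]=[C:3]1Br>>O=C1CC[C@H:2]2[C:4](c3cccs3)=[N:5][O:9][C@@:3]12Br`. The step drawn here, read from left to right, is a 1,3-dipolar cycloaddition of a nitrile oxide to an alkene.

Take the left-hand partner. You see a thiophene ring, and on one of the ring carbons next to sulfur sits C4. C4 is joined by a triple bond to N5, and N5 is joined to O9; N5 carries the formal plus charge and O9 the formal minus charge. This partner brings a chain of three atoms: C4, N5 and O9. Now the other partner. It is a ring of five carbons with a ketone group. C3 sits next to the carbonyl carbon and bears the bromine, C2 is its neighbour and bears a hydrogen, and the two are joined by a double bond.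

Compare the two sides of the arrow and you can list the changes. Two bonds form: C4-C2 and O9-C3. A new five-membered ring closes, made of C2, C3, C4, N5 and O9. C4-N5 is drawn triple on the left and double on the right, and C2-C3 drops to a single bond. The bromine stays on C3, which now also bears O9.

You need two conventions in hand at this point. Bond orders are Wiberg bond orders in the IAO basis. For the energies, the setting, unless another is named: electronic energy, B3LYP-D3(BJ)/def2-SVP, the gas phase, with a barrier measured from the complex of the two partners.

Keep your eye on two atom pairs, C4 with C2 and O9 with C3. Once 24% of the stretch of the path in which the bonds change lies behind, the electronic energy at B3LYP-D3(BJ)/def2-SVP in the gas phase has come to 18.0 kcal/mol above the complex of the two partners; C4-C2 measures 2.17 Å (bond order 0.26), O9-C3 measures 2.45 Å (0.13).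

Where does the transition state lie? 30% of the stretch of the path in which the bonds change lies before the transition state. And how high does it stand? In the calculation the saddle point presents a barrier that comes to 18.5 kcal/mol above the complex of the two partners, in electronic energy at B3LYP-D3(BJ)/def2-SVP in the gas phase. Beside it stands a barrier that comes to 20.9 kcal/mol above the complex of the two partners, in electronic energy at ωB97M-V/def2-TZVP//B3LYP-D3(BJ)/def2-SVP in the gas phase.

How far have the bond changes come there? Judged by how far the bond changes have come at the transition state, 28% on average (under 40% early, over 60% late), the transition state is early; the per cent of the stretch says where it lies on the way, which is another measure.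

Do the two new bonds change together or one after the other? Along the path C4-C2 changes before O9-C3. Look at each label in turn: C4-C2 has made half of its change by 37% of the stretch of the path in which the bonds change, and O9-C3 has made half of its change by 64% of that stretch. Along the path the bonds change in one stage.

Stay with the pairs C4-C2 and O9-C3 once more. Once 98% of the stretch of the path in which the bonds change lies behind, the electronic energy at B3LYP-D3(BJ)/def2-SVP in the gas phase has come to 19.8 kcal/mol below the complex of the two partners; C4-C2 measures 1.53 Å (bond order 0.96), O9-C3 measures 1.56 Å (0.86).

The path goes on beyond the point at 98% of that stretch: the energy there is still 8.4 kcal/mol above the minimum at the product end of the path. The calculation gives a reaction energy that comes to -28.2 kcal/mol between the minima at the two ends of the path, in electronic energy at B3LYP-D3(BJ)/def2-SVP in the gas phase. B3LYP-D3(BJ)/def2-SVP puts this step's reaction energy too high: on the same geometries ωB97M-V/def2-TZVP gives -38.4 kcal/mol.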